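Start with what sits on the four reacting carbons in `O=[C:1]=[CH:2]Cl.CCO[CH:5]=[CH2:9]>>CCO[C@@H:5]1[C:1](=O)[C@@H:2](Cl)[CH2:9]1`. On the left stands chloroketene, `O=[C:1]=[CH:2]Cl`. Its C1 carries the ketene oxygen through a double bond, and a second double bond ties it to C2; it bears no hydrogen and no other group. C2 carries one chlorine and one hydrogen. Beside it stands ethyl vinyl ether, `CCO[CH:5]=[CH2:9]`. Its C5 carries one hydrogen and the ether oxygen, and that oxygen carries an ethyl group. The other alkene carbon, C9, is a methylene end with two hydrogens.

The step drawn here, read from left to right, is a [2+2] cycloaddition of a ketene with an alkene to a cyclobutanone.

The product as drawn, `CCO[C@@H:5]1[C:1](=O)[C@@H:2](Cl)[CH2:9]1`, is a four-membered ring ketone that holds every atom of both partners. To get from left to right, a chemist with a pencil has to make two new carbon-carbon bonds. C2-C9 forms, and it joins the chlorine-bearing carbon of the ketene to the methylene end of the ether. C1-C5 forms, and it joins the ketene's carbonyl carbon to the carbon that bears the ethoxy group. C2-C1 drops to a single bond, and C5-C9 drops to a single bond. Both of these stay in the product as ring bonds, so nothing breaks apart and nothing leaves. Walking round the ring gives C1, C2, C9, C5 and back to C1.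

Now read the substituents on the finished ring. The carbonyl oxygen stays on C1, which has C2 on one side and C5 on the other, so both substituted carbons stand next to the ketone. The chlorine stays on C2 and the ethoxy group stays on C5. C9 keeps its two hydrogens and is bonded to C2 and C5. In the product, C2 and C5 each carry four different groups, and the drawn structure gives the configuration at both.

Energies are electronic, at B3LYP-D3(BJ)/def2-SVP in the gas phase, counted from the complex of the two partners; how far a bond has come means the share made of its change in Wiberg bond order between the path's two ends. The barrier comes to 21.4 kcal/mol, the reaction energy to -22.8 kcal/mol. The saddle point in numbers: C2-C9 2.45 Å (bond order 0.30) and C1-C5 1.76 Å (bond order 0.57). The 53 steps of its class, computed alike, have a median of 41% for how far the two forming bonds have come at the saddle point, and eight of ten lie between 26% and 49%; here it is 47% on the mean: this step lies inside that span. Up to a reaction energy of -28.4 kcal/mol, their median, these steps make up the more downhill half, with saddle points at a median of 30%; the other half at 47%: in this class the bonds have come less far at the saddle points of the more downhill steps; this step is of the less downhill half. Three classes computed alike, in the order of their median reaction energies, each with that median and with the median of how far the bonds have come at its saddle points: a 1,3-dipolar cycloaddition of an azomethine ylide to an alkene, 258 steps: -43.0 kcal/mol, 27%; this step's class, 53 steps: -28.4 kcal/mol, 41%; a loss of dihydrogen from a five-membered ring (a 1,4-elimination across the ring), 128 steps: +10.1 kcal/mol, 47%. Over the steps of this step's class the bond in C2-C9's place is the further along at the saddle point in 0 of every 100, the one in C1-C5's place in 100; in 0 the two are level or no call can be made; in this step C1-C5 is the further along.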